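The first structure is `CC1C(=O)C1C(N)=O`: a ring of three carbons that carries a ketone oxygen, a methyl group and a primary amide group. With labels it reads `N[C:8](=O)[CH:1]1[C:9](=O)[CH:7]1[CH3:2]`. The ring atoms are C1, C9 and C7. C9 is the carbonyl carbon of the ring. C7 bears one hydrogen and the methyl carbon C2. C1 bears one hydrogen and the amide carbon C8, which holds its own oxygen and the nitrogen.

The labels are carried from one step into the next, so that an atom has one label throughout. Where a molecule has several like atoms, which of them gets the label is our convention, no finding. From the first structure to the last, by the labels: C7-C8 and C2-C9 are there at the end and were not at the start; C7-C9, C8-C1 and C2-C7 were there at the start and are not at the end.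

Which of these changes belongs to which of the two steps? What molecule stands at the joint? How high is each barrier? The paragraphs below take these questions one by one.

What changes in the first step? In step 1 C7-C8 forms and C7-C9 and C8-C1 break. Two bonds break and one bond forms. The amide carbon C8 is bonded to C1 in the reactant and to C7 in the product. C7 and C9 are ring neighbours in the reactant and are not bonded in the product, so the small ring is opened there.

What molecule does that give? It is `CC(C=C=O)C(N)=O`, with labels `N[C:8](=O)[CH:7]([CH:1]=[C:9]=O)[CH3:2]`. There is no ring in this drawing. C7 holds four substituents: its hydrogen, the methyl carbon C2, the amide carbon C8 and C1. C1 keeps its hydrogen within this step and is drawn with a double bond to C9, and C9 is in turn double-bonded to its oxygen, which makes a ketene unit. C1-C9 rises to a double bond between the two drawings.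

How high is the barrier of this step? The energies are electronic energies, without zero-point or thermal corrections; the level is B3LYP-D3/TZVP, the medium the gas phase; a barrier counts from the molecule before its step, optimised on its own. A trained classifier tied each saddle point to its reaction in the RGD1 data set, which reports no path followed from any of them at a DFT level; the energies, at B3LYP-D3/TZVP, are the set's own; bond orders and charges are ours, at B3LYP-D3(BJ)/def2-SVP on its geometries. The data set lists step 1 in the opposite direction: there the side told here as the reactant is listed as the product, and the barrier told here is counted from the data set's own energies of the saddle point and of that side. For this ring opening the calculation finds a barrier of 69.7 kcal/mol for step 1. The two sides differ by a reaction energy of -20.1 kcal/mol for step 1. The way back comes with a reverse barrier of 89.8 kcal/mol for step 1.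

What does the saddle point of this step look like? The reacting atoms C7, C8, C1 and C9 form a ring of four atoms there. For the words used next, by bond order is meant the Wiberg bond order in the IAO basis, by charge the IAO charge, at B3LYP-D3(BJ)/def2-SVP on the data set's geometries. The optimised structure has lengths of 1.56 Å for C7-C9 and 1.81 Å for C8-C1 and 1.76 Å for C7-C8 at the saddle point of step 1. How are the two bonds of the amide carbon weighted in this one picture? The analysis assigns a bond order of 0.53 for C8-C1 and a bond order of 0.58 for C7-C8. The two bonds of C9 inside the four-atom ring come out with a bond order of 0.78 for C7-C9 and a bond order of 1.23 for C1-C9.

What changes in the second step? In step 2 C2-C9 forms and C2-C7 breaks. One bond forms and one bond breaks. The methyl carbon C2 is bonded to C7 in the reactant and to C9 in the product. The amide carbon C8 is bonded to C7 on both sides of this step.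

What molecule does that give? It is `CC(=O)/C=C/C(N)=O`, with labels `N[C:8](=O)/[CH:7]=[CH:1]/[C:9](=O)[CH3:2]`. C9 is a ketone carbon in this drawing: it holds its oxygen, the methyl carbon C2 and C1. The ketene unit of the reactant is gone. C9-C1 drops to a single bond. C7-C1 rises to a double bond. C7 and C1 each bear one hydrogen, and the drawing places the amide carbon C8 and the acetyl carbon C9 on opposite sides of the double bond.

How high is the barrier here? The computed profile of this step shows a barrier of 79.0 kcal/mol for step 2. Its two sides differ by a reaction energy of -6.6 kcal/mol for step 2. For the back reaction there is a reverse barrier of 85.6 kcal/mol for step 2.

What does the saddle point of the second step look like? The reacting atoms C2, C7, C1 and C9 form a ring of four atoms. The methyl carbon is held with lengths of 2.10 Å for C2-C9 and 2.27 Å for C2-C7 at the saddle point of step 2. Its two bonds carry a bond order of 0.42 for C2-C9 and a bond order of 0.39 for C2-C7. The two bonds of C1 in this ring have a bond order of 1.32 for C7-C1 and a bond order of 1.42 for C9-C1.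

What do the energies say when the two steps are laid end to end? Each step is an entry of its own in the data set; we have joined them: one entry's product is the next entry's reactant, and its energies in the two entries agree within 0.05 kcal/mol. Whether a molecule would take this road, the numbers do not say.

On the barriers: the largest barrier, 79.0 kcal/mol, is step 2's, and no rise to a later saddle point is larger: judged by electronic energy, step 2 is the slowest step of this chain. The highest point of this chain, the saddle point of step 1, does not belong to its slowest step: the largest barrier is step 2's.

On the last side: the end of this chain lies 26.7 kcal/mol below the starting molecule.

On the second saddle point: the saddle point of step 2 lies 58.9 kcal/mol above the starting molecule: the product of step 1 lies 20.1 kcal/mol below the starting molecule, and step 2's barrier of 79.0 kcal/mol comes on top of that.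

On the whole profile: no point of this chain lies higher than the saddle point of step 1, 69.7 kcal/mol above the starting molecule.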